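`C[N-:9][N+:4]#[C:5]c1ccc(F)cc1.CS[C:7]#[C:8]C`

Which groups sit on the atoms that are about to react? Take the partner shared by all four members, `C[N-:9][N+:4]#[C:5]c1ccc(F)cc1`. Its end carbon C5 carries a fluorophenyl ring, its central nitrogen N4 bears a formal positive charge, and its end nitrogen N9 carries a methyl group and a formal negative charge. The other partner is an alkyne with the triple bond C7-C8. C8 carries a methyl group in every member, and C7 carries the group that varies. For the methylthio member that alkyne is `CC#CSC`, and the whole reaction as drawn is `C[N-:9][N+:4]#[C:5]c1ccc(F)cc1.CS[C:7]#[C:8]C>>CS[c:7]1[c:5](-c2ccc(F)cc2)[n:4][n:9](C)[c:8]1C`.

What has to happen? Two bonds form, C5-C7 and N9-C8, and the product `CS[c:7]1[c:5](-c2ccc(F)cc2)[n:4][n:9](C)[c:8]1C` has a ring of five atoms holding N9, N4, C5, C7 and C8. All four members make the same two bonds. What differs sits on C7, an end of the forming bond C5-C7. The methylthio and methoxy groups reach C7 through a heteroatom: sulfur in the one, oxygen in the other. The trifluoromethyl and hydroxymethyl groups reach it through a carbon, and that carbon bears three fluorines in trifluoromethyl and a hydroxyl oxygen in hydroxymethyl.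

What could that grouping say about the height of a barrier? The drawing holds no energy, but an argument can be made and then tested. The forecaster argued from the structures alone. It reasoned that the nitrile imine should act as a fairly nucleophilic dipole, so that an electron-poor alkyne would lower the barrier most. The forecaster thought that the trifluoromethyl group would pull density out of the triple bond and would make C8 the natural site for N9. The forecaster expected that the trifluoromethyl member would therefore have the lowest barrier. The hydroxymethyl group was thought to behave as a plain alkyl substituent, and the forecaster judged that this member would sit near an unperturbed baseline. For the methoxy and methylthio members the forecaster argued that donation from the heteroatom would make C8 the nucleophilic end, and that bonding C8 to N9 would pair like with like. Oxygen was thought to be the stronger donor, so the forecaster expected that the penalty would be greatest for methoxy and that methylthio would land between hydroxymethyl and methoxy.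

A claim of that kind needs numbers, and numbers need their terms. The setting, unless another is named: electronic energy, ωB97M-V/def2-TZVP//B3LYP-D3(BJ)/def2-SVP, the gas phase, with a barrier measured from the separated molecules. Concerning the four barriers, the blind forecast that the barriers would rise in the order the trifluoromethyl member, the hydroxymethyl member, the methylthio member and the methoxy member holds as far as the calculation tells them apart: in rising order of the barrier in electronic energy above the separated molecules at ωB97M-V/def2-TZVP//B3LYP-D3(BJ)/def2-SVP in the gas phase: the trifluoromethyl member, 3.1 kcal/mol; the hydroxymethyl member, 7.5 kcal/mol, and the methoxy member, 7.8 kcal/mol, and the methylthio member, 7.9 kcal/mol, about the same. How wide is the span from one member to another? The calculation finds a range of 4.8 kcal/mol between the lowest and the highest value of the barrier in electronic energy above the separated molecules at ωB97M-V/def2-TZVP//B3LYP-D3(BJ)/def2-SVP in the gas phase in the series.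

A careful reader asks next whether those values rest on one method alone. What do the energies from the geometry optimisation give on their own? Next comes a barrier for the trifluoromethyl member of -0.7 kcal/mol in electronic energy above the separated molecules at B3LYP-D3(BJ)/def2-SVP in the gas phase. Beside it stands a barrier for the methoxy member of 4.1 kcal/mol in electronic energy above the separated molecules at B3LYP-D3(BJ)/def2-SVP in the gas phase. Across the series that method shows a range of 4.8 kcal/mol between the lowest and the highest value of the barrier in electronic energy above the separated molecules at B3LYP-D3(BJ)/def2-SVP in the gas phase in the series.

Now a different question: how much energy does closing the ring release in each member? In rising order of the reaction energy in electronic energy between the separate, relaxed molecules of the two sides at ωB97M-V/def2-TZVP//B3LYP-D3(BJ)/def2-SVP in the gas phase: the methoxy member, -118.2 kcal/mol, and the trifluoromethyl member, -117.3 kcal/mol, about the same; the hydroxymethyl member, -114.1 kcal/mol, and the methylthio member, -113.7 kcal/mol, about the same.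

That settles the two ends of the path. What of the transition state itself? Any talk of bond change or charge needs its own terms: the bond orders are of Wiberg's kind, in the IAO basis and the charges are IAO charges, at B3LYP-D3(BJ)/def2-SVP. Where on the path do these structures stand? The transition state is early in all four members. How much of the bonding has happened by then? The two forming bonds have made 14% of their change in bond order on average at the transition state of the trifluoromethyl member, and the two forming bonds have made 15% of their change in bond order on average at the transition state of the methoxy member. Likewise, the two forming bonds have made 16% of their change in bond order on average at the transition state of the hydroxymethyl member, and the two forming bonds have made 16% of their change in bond order on average at the transition state of the methylthio member.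

An average covers two bonds at once. How evenly is the change shared out between them? In rising order of the synchronicity at the transition state: the methoxy member, 0.87; the hydroxymethyl member, 0.97, and the methylthio member, 1.00, and the trifluoromethyl member, 1.00, about the same. Three members can be spelled out bond by bond. At the transition state of the methylthio member, C5-C7 and N9-C8 are about equally far along. N9-C8 and C5-C7 are about equally far along at the transition state of the trifluoromethyl member, and C5-C7 and N9-C8 are about equally far along at the transition state of the hydroxymethyl member.

A distance is a separate check on the same structures. How long is the forming bond that ends on the varied carbon? In rising order of the length of C5-C7 at the transition state: the methoxy member, 2.33 Å; the hydroxymethyl member, 2.37 Å; the methylthio member, 2.41 Å, and the trifluoromethyl member, 2.41 Å, about the same.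

Charges remain to be asked about. What does the atom bearing the varied group hold? In rising order of the charge on C7 at the transition state: the methylthio member, -0.26 e; the trifluoromethyl member, -0.17 e; the hydroxymethyl member, -0.11 e; the methoxy member, 0.08 e. And its neighbour, which carries the same methyl group in every member? In rising order of the charge on C8 at the transition state: the methoxy member, -0.13 e; the methylthio member, -0.05 e, and the hydroxymethyl member, -0.03 e, about the same; the trifluoromethyl member, 0.03 e. Does anything shift on the partner that stays the same throughout? At its nitrogen end the calculation has a charge of -0.21 e on N9 at the transition state of the trifluoromethyl member and a charge of -0.21 e on N9 at the transition state of the methoxy member. Its carbon end shows a charge of -0.01 e on C5 at the transition state of the hydroxymethyl member and a charge of 0.03 e on C5 at the transition state of the methylthio member.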